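Let us read this one off the drawing, and you can follow along atom by atom. The starting molecule is `C/[CH:9]=[C:8](/C)[N:1]=[C:5]=N`. Look at what sits where. C9 is an alkene carbon that carries one hydrogen and one methyl group. Its partner in the double bond, C8, carries a second methyl group and is tied to the nitrogen N1. N1 in turn is doubly bonded to C5, and C5 is doubly bonded to a terminal nitrogen that bears a hydrogen. So you have a chain C9, C8, N1, C5, with double bonds drawn at C8-C9 and at N1-C5.

Now the product, `[H]/N=[C:5]1\[N:1]=[C:8](C)[CH:9]1C`. What is new? C9-C5 forms, and that closes a ring of four atoms in the drawn molecule. The remaining bonds of the chain shift as drawn: C8-C9 drops to a single bond, C8-N1 rises to a double bond, and N1-C5 drops to a single bond. The terminal nitrogen stays outside the ring, still doubly bonded to C5, and both methyl groups stay where they were.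

That leaves you with several open questions. How high is the climb? Where on the path does the transition state lie? Do the four bonds change in one go or in separate episodes? And how far apart are C9 and C5 at each place we stop?

Two conventions before we walk. For every energy, what follows is electronic energy at B3LYP-D3(BJ)/def2-SVP in the gas phase wherever nothing else is named, with each barrier counted from the minimum at the reactant end of the path. For the bonding, the bond orders are of Wiberg's kind, in the IAO basis.

Start near the reactant end and keep your eye on the gap between the two chain ends: at 5% of the stretch of the path in which the bonds change the electronic energy at B3LYP-D3(BJ)/def2-SVP in the gas phase is 33.9 kcal/mol above the minimum at the reactant end of the path, with C9-C5 at 2.32 Å (bond order 0.12).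

Where is the top? In the calculation, the transition state comes at 42% of the stretch of the path in which the bonds change. Look at the same gap there: at 42% of the stretch of the path in which the bonds change the electronic energy at B3LYP-D3(BJ)/def2-SVP in the gas phase is 46.9 kcal/mol above the minimum at the reactant end of the path, with C9-C5 at 2.04 Å (bond order 0.44). How does that placement count among the bond changes? Judged by how far the bond changes have come, the transition state is central. And the new bond itself? The computed path shows that C9-C5 reaches half of its change at 48% of the stretch of the path in which the bonds change.

What about the question of episodes? Along the path the bonds change in one stage.

Now move on past the top, toward the ring, and look once again at the distance between C9 and C5 and at the bond order between them: at 73% of the stretch of the path in which the bonds change the electronic energy at B3LYP-D3(BJ)/def2-SVP in the gas phase is 36.6 kcal/mol above the minimum at the reactant end of the path, with C9-C5 at 1.81 Å (bond order 0.75).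

That leaves the height of the climb. The path's own top corresponds to a barrier of 46.9 kcal/mol in electronic energy above the minimum at the reactant end of the path at B3LYP-D3(BJ)/def2-SVP in the gas phase. Beside it, on the same geometries, you can set a barrier of 42.4 kcal/mol in electronic energy above the minimum at the reactant end of the path at ωB97M-V/def2-TZVP//B3LYP-D3(BJ)/def2-SVP in the gas phase.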